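What happens to the addition of `CSO` across a terminal triple bond when the 2-fluorophenyl group of `C#CCc1ccccc1F` is exchanged for the 3-nitrophenyl group of `C#CCc1cccc([N+](=O)[O-])c1`?

The single change lies on the aromatic ring: a fluorine on the ring carbon beside the methylene branch gives way to a nitro group on the ring carbon one atom along. Everything else in the two alkynes is the same. The reactions as drawn are `Fc1ccccc1C[C:6]#[CH:4].C[S:9][OH:5]>>C[S@:9](/[CH:4]=[CH:6]/Cc1ccccc1F)=[O:5]` and `O=[N+]([O-])c1cccc(C[C:6]#[CH:4])c1.C[S:9][OH:5]>>C[S@@:9](/[CH:4]=[CH:6]/Cc1cccc([N+](=O)[O-])c1)=[O:5]`.

In each, C6-H5 forms, C4-S9 forms and O5-H5 breaks, all in the same step. The ring is attached through its methylene carbon to C6, and the varied group stands on that ring. It therefore sits on no atom that gains or loses a bond, nor next to one, but further off.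

Two questions are open. How high is the barrier in each member, and do the transition states differ in how their bonds and charges have changed?

For the energies, the level is ωB97M-V/def2-TZVP//B3LYP-D3(BJ)/def2-SVP in the gas phase, the energies are given in electronic energy and a barrier is counted from the complex of the two partners, unless something else is named. Between the two alkynes, from the 2-fluorophenyl member to the 3-nitrophenyl member the barrier in electronic energy above the complex of the two partners at ωB97M-V/def2-TZVP//B3LYP-D3(BJ)/def2-SVP in the gas phase goes down by 1.8 kcal/mol, from 23.1 kcal/mol to 21.3 kcal/mol.

Now to the transition states, where the bond orders are of Wiberg's kind, in the IAO basis and the charges are IAO charges, at B3LYP-D3(BJ)/def2-SVP. C6 carries the methylene branch, and H5 passes to it from O5. How far has each of the two bonds to H5 come? At the transition state of the 2-fluorophenyl member, O5-H5 and C6-H5 are about equally far along, and O5-H5 and C6-H5 are about equally far along at the transition state of the 3-nitrophenyl member.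

What of C4-S9, the bond from the terminal carbon to sulfur, and of the charges on the reacting atoms? Set side by side, the two members are about the same in the mean share of their change in bond order that the three forming and breaking bonds have made, the charge on C6, the charge on C4, the charge on S9, the charge on O5, the charge on H5 and the synchronicity, all at the transition state. As for the place of the saddle point on the path, the transition state is early in both members.

Where does the step end? The reaction energy in electronic energy between the minima at the two ends of the path at ωB97M-V/def2-TZVP//B3LYP-D3(BJ)/def2-SVP in the gas phase for the 2-fluorophenyl member, -24.0 kcal/mol, and that for the 3-nitrophenyl member, -24.7 kcal/mol, are about the same.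

The barrier comparison can be repeated with the energies of the geometry optimisation: the calculation has a barrier of 20.6 kcal/mol in electronic energy above the complex of the two partners at B3LYP-D3(BJ)/def2-SVP in the gas phase for the 2-fluorophenyl member, beside a barrier of 19.8 kcal/mol in electronic energy above the complex of the two partners at B3LYP-D3(BJ)/def2-SVP in the gas phase for the 3-nitrophenyl member.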